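`CC(=O)[C:2]#[N+:9][O-:7].CO/[CH:8]=[CH:5]\C`

Notes to self on this cycloaddition. Bonds to be made: C2-C8 forms and O7-C5 forms. Nothing is drawn as broken. In the drawings C2-N9 drops to a double bond and C8-C5 drops to a single bond.

The whole step is `CC(=O)[C:2]#[N+:9][O-:7].CO/[CH:8]=[CH:5]\C>>CO[C@H:8]1[C:2](C(C)=O)=[N:9][O:7][C@H:5]1C`. One reactant is `CC(=O)[C:2]#[N+:9][O-:7]`: C2 carries the acetyl group and is triply bonded to N9, which bears the formal positive charge, and O7 bears the formal negative charge. The other reactant is `CO/[CH:8]=[CH:5]\C`: C8 carries the methoxy group, C5 carries the methyl group, and the two are joined by a double bond. In the product `CO[C@H:8]1[C:2](C(C)=O)=[N:9][O:7][C@H:5]1C` the methoxy carbon C8 is bonded to C2, and the methyl carbon C5 is bonded to O7. At the saddle point the reacting atoms C2, N9, O7, C5 and C8 form a ring of five atoms.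

The saddle point and the minima on both sides were optimised at B3LYP-D3(BJ)/def2-SVP in the gas phase. Every other level here is a single point on those geometries. Questions to keep open while reading on: how high is the barrier at the level of the geometries? By how much does the number differ at each of the other levels? And what does each level make of the reaction energy?

Convention before any number: energies are given in electronic energy at B3LYP-D3(BJ)/def2-SVP in the gas phase, unless something else is named, and a barrier is counted from the separated molecules.

Shifts come ahead of the barriers, with the same functional and another basis set. For the one basis set, set against B3LYP-D3(BJ)/def2-SVP, B3LYP-D3(BJ)/6-31G(d)//B3LYP-D3(BJ)/def2-SVP lowers the barrier, counted from the separated molecules, by 1.8 kcal/mol, both in electronic energy in the gas phase. For the other basis set, set against B3LYP-D3(BJ)/def2-SVP, B3LYP-D3(BJ)/def2-TZVP//B3LYP-D3(BJ)/def2-SVP raises the barrier, counted from the separated molecules, by 2.7 kcal/mol, both in electronic energy in the gas phase.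

Now the barriers themselves, beginning with the level of the geometries. The calculation finds a barrier of 6.5 kcal/mol in electronic energy above the separated molecules at B3LYP-D3(BJ)/def2-SVP in the gas phase. The next single point yields a barrier of 4.7 kcal/mol in electronic energy above the separated molecules at B3LYP-D3(BJ)/6-31G(d)//B3LYP-D3(BJ)/def2-SVP in the gas phase. Then comes a barrier of 9.2 kcal/mol in electronic energy above the separated molecules at B3LYP-D3(BJ)/def2-TZVP//B3LYP-D3(BJ)/def2-SVP in the gas phase. With the other functional the result is a barrier of 7.5 kcal/mol in electronic energy above the separated molecules at PBE0-D3(BJ)/def2-SVP//B3LYP-D3(BJ)/def2-SVP in the gas phase.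

Reaction energies, same order of levels. The optimised structures give a reaction energy in electronic energy between the separate, relaxed molecules of the two sides at B3LYP-D3(BJ)/def2-SVP in the gas phase that comes to -46.3 kcal/mol. The next entry is a reaction energy in electronic energy between the separate, relaxed molecules of the two sides at B3LYP-D3(BJ)/6-31G(d)//B3LYP-D3(BJ)/def2-SVP in the gas phase that comes to -50.2 kcal/mol. After that stands a reaction energy in electronic energy between the separate, relaxed molecules of the two sides at B3LYP-D3(BJ)/def2-TZVP//B3LYP-D3(BJ)/def2-SVP in the gas phase that comes to -41.4 kcal/mol. The list closes with a reaction energy in electronic energy between the separate, relaxed molecules of the two sides at PBE0-D3(BJ)/def2-SVP//B3LYP-D3(BJ)/def2-SVP in the gas phase that comes to -52.2 kcal/mol. Outside that comparison, for steps of this kind the more reliable ωB97M-V/def2-TZVP puts the reaction energy about 12 kcal/mol lower than B3LYP-D3(BJ)/def2-TZVP does, which would make it about -53 kcal/mol for this step.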